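`C(c1ccccc1)C[C@@H](C(N(C[CH:5]=[CH2:8])c1[c:3]c(C(=O)N[C@H](C(OC)=O)C)ccc1N)=O)N`

At what distance between C3 and C8 does the transition state lie, and how high is it? The step is drawn as `C(c1ccccc1)C[C@@H](C(N(C[CH:5]=[CH2:8])c1[c:3]c(C(=O)N[C@H](C(OC)=O)C)ccc1N)=O)N>>[C@@H](CCc1ccccc1)(N)C(=O)N1c2[c:3]([CH2:8][CH:5]C1)c(C(=O)N[C@H](C(=O)OC)C)ccc2N`. This is a six-membered ring closure by an aryl radical on an allyl group.

In the reactant, C3 is a ring carbon carrying the unpaired electron. Its two ring neighbours both bear substituents: one an amide group, the other a nitrogen with an acyl group and the allyl group. From that nitrogen a methylene group leads to C5, which is double-bonded to the terminal carbon C8. The product holds a new six-membered ring that contains the nitrogen. C8-C3 forms in this step, and C8-C5 turns into a single bond. C5 carries the unpaired electron in the product.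

How long is the new bond at the transition state? And how far has the double bond stretched there? The computed saddle point has a C8-C3 separation of 2.36 Å in the transition state and C8-C5 at 1.34 Å in the transition structure. The reference for the double bond is C8-C5 at 1.32 Å at the reactant end of the path. Its counterpart for the single bond is C8-C5 at 1.49 Å at the end of the path, alongside C8-C3 at 1.51 Å in the path's last minimum.

For the energies, barriers count from the starting minimum, in gas-phase electronic energy. The structures and energies were taken from the neural network potential OrbMol v2. How high, then, is the transition state? The calculation returns a barrier of 1.8 kcal/mol. And the balance of the whole step? The step comes out with a reaction energy of -41.3 kcal/mol, from the first minimum to the last. One starting conformer lies behind the barrier. The potential mimics ωB97M-V with def2-TZVPD.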